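Two bonds have to be made and two broken in `[CH3:3][OH:8].COC(=O)C[N:7]=[C:9](C)C>>[CH2:3]=[O:8].COC(=O)C[NH:7][CH:9](C)C`: H3-C9 and H8-N7 form, H3-C3 and O8-H8 break. The step drawn here, read from left to right, is an uncatalysed transfer of two hydrogens from an alcohol to an imine.

Which molecule gives up the hydrogens? The alcohol is methanol, `[CH3:3][OH:8]`, with a single carbon, C3, joined to the hydroxyl oxygen O8. H3 is one of the three hydrogens on C3, and H8 is the hydroxyl hydrogen on O8. C3-O8 rises to a double bond in formaldehyde, `C=O`.

Which molecule takes them up? The imine `COC(=O)C[N:7]=[C:9](C)C` has its double bond between N7 and C9. C9 bears two methyl groups, and N7 bears a methylene group that carries a methyl ester. H3 passes from C3 to C9, and H8 passes from O8 to N7. C9-N7 drops to a single bond in the amine `COC(=O)CNC(C)C`.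

What charges stand on the drawn species? All four molecules are neutral.

The level is B3LYP-D3(BJ)/def2-SVP throughout, and the kind of energy is electronic; each barrier stands above the separated molecules; every structure stays as optimised in the gas phase; a solvent model changes the energy alone.

For this step the calculation gives a barrier of 16.3 kcal/mol in the gas phase and of 18.8 kcal/mol in a conductor-like polarizable continuum model of acetonitrile; the shift with the change of medium is +2.5 kcal/mol.

Looking at all 167 counted steps of this class, a median shift of +1.3 kcal/mol is found, and a span of +0.6 kcal/mol to +1.9 kcal/mol for eight of ten; this step, itself counted, lies above that span.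

For a further step that belongs to this class, the estimate of the barrier in the conductor-like model of acetonitrile is the value in the gas phase plus 1.3 kcal/mol, the margin being 0.7 kcal/mol, the span's greatest distance from the median; what the margin covers is the shift's spread among the counted steps, not a model's error; more than half of the median shift is margin here (0.7 kcal/mol of 1.3 kcal/mol): the direction carries to a further step, the size much less so.

For the step at hand, 16.3 kcal/mol plus 1.3 kcal/mol gives 17.6 kcal/mol; in the conductor-like model of acetonitrile the calculation finds 18.8 kcal/mol, a distance of 1.2 kcal/mol, outside the margin; had nothing been added, 2.5 kcal/mol would lie between the two. On the same geometries the more reliable ωB97M-V/def2-TZVP gives this step a gas-phase barrier of 28.8 kcal/mol.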